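A: Here is the step, `C[C@@H:3]1[CH2:8][C:1](Br)=[N:9]1>>C/[CH:3]=[N:9]/[C:1](Br)=[CH2:8]`, and the bond to be broken is C8-C3; no connection has to be made between atoms that were apart.

B: Then what is made at all?

A: Two double bonds. C8-C1 rises to a double bond. N9-C3 rises to a double bond. C1-N9 drops to a single bond.

B: Walk me round the ring as drawn. Which atoms are in it?

A: Four atoms: C1, C8, C3 and N9. C1 carries the bromine and is doubly bonded to N9. C8 is the ring's methylene. C3 carries the methyl group and one hydrogen, and it is a stereocentre. N9 closes the ring back to C3.

B: So every one of the four ring bonds is among those that change?

A: Yes, and nothing outside the ring is touched. The bromine stays on C1. The methyl group stays on C3.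

B: Does any hydrogen move?

A: None does. C8 has two hydrogens on both sides of the arrow, and C3 has one on both sides.

B: And the product as drawn?

A: An open chain, with no ring left. N9 stands between C3 and C1. C3 is joined to N9 by the double bond, and C1 holds the bromine and the methylene end C8.

B: What is left of the stereocentre at C3?

A: Nothing: C3 now has three neighbours, the methyl group, its hydrogen and N9.

B: How high a barrier does this ring opening carry?

A: Energies are electronic, at B3LYP-D3(BJ)/def2-SVP; the barrier is counted from the minimum at the reactant end of the path; each number in a solvent rests on single points at the gas-phase geometries and is set against the gas phase; 0.5 kcal/mol or less counts as about the same.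

A: The calculation finds a barrier of 32.7 kcal/mol in the gas phase.

B: In the conductor-like model acetonitrile lowers the barrier by 0.1 kcal/mol and toluene lowers it by 0.1 kcal/mol: both count as about the same as in the gas phase.

A: In SMD acetonitrile raises the barrier by 0.7 kcal/mol and toluene raises it by 0.6 kcal/mol.

B: For acetonitrile SMD leaves the barrier 0.8 kcal/mol above the conductor-like model's, the larger of the two gaps between the models.

A: By charge is meant the IAO charge.

B: The labelled atoms are C1, which bears the bromine, C3, which bears the methyl group, the methylene carbon C8 and the nitrogen N9; at them C8-C3 breaks, C8-C1 rises to a double bond, N9-C3 rises to a double bond and C1-N9 drops to a single bond.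

A: Signs aside, the labelled atoms bear 0.12 e more charge at the transition state than at the reactant end of the path.

A: Of every 100 steps computed alike whose labelled atoms bear over 0.10 e more charge, signs aside, at the transition state, acetonitrile in the conductor-like model lowers the barrier in 64, leaves it about the same in 21 and raises it in 15: this step is one of the 21 with about the same barrier; in SMD acetonitrile raises this step's barrier.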